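How far does the barrier of this step differ from one level of theory to another?

Two bonds have to be made in `c1csc([C:3]#[N+:7][O-:5])c1.CC[C:4](C)=[CH2:1]>>CC[C@:4]1(C)[C:3](c2cccs2)=[N:7][O:5][CH2:1]1`: C3-C4 and O5-C1. Nothing in the drawing comes apart altogether. C4-C1, drawn as a double bond on the left, drops to a single bond. C3-N7 is drawn triple on the left and double on the right. Now walk round the product: C3 bears the sulfur ring and is joined to N7, N7 to O5, O5 to the methylene end C1, C1 to C4, and C4, which carries a methyl and an ethyl group, closes back onto C3. That makes a five-membered ring in the product.

As drawn, from left to right, this step is a 1,3-dipolar cycloaddition of a nitrile oxide to an alkene.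

At the saddle point the reacting atoms form a ring of five atoms. That saddle point and the minima on both sides were optimised at B3LYP-D3(BJ)/def2-SVP, and every other level here is a single point on those geometries. Two things are open, then. How high is the barrier at the level that found these structures? And what does each other level give for the barrier and the reaction energy?

One convention comes before any energy: the setting, unless another is named: electronic energy, B3LYP-D3(BJ)/def2-SVP, the gas phase, with a barrier measured from the separated molecules. For the first question, the calculation gives a barrier that comes to 12.0 kcal/mol above the separated molecules, in electronic energy at B3LYP-D3(BJ)/def2-SVP in the gas phase. The whole step has a -41.1 kcal/mol reaction energy between the separate, relaxed molecules of the two sides, in electronic energy at B3LYP-D3(BJ)/def2-SVP in the gas phase.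

With the same functional and another basis set, the same geometries yield a barrier that comes to 9.6 kcal/mol above the separated molecules, in electronic energy at B3LYP-D3(BJ)/6-31G(d)//B3LYP-D3(BJ)/def2-SVP in the gas phase. Beside it stands a -45.3 kcal/mol reaction energy between the separate, relaxed molecules of the two sides, in electronic energy at B3LYP-D3(BJ)/6-31G(d)//B3LYP-D3(BJ)/def2-SVP in the gas phase. Now set the two barriers side by side: going from B3LYP-D3(BJ)/def2-SVP to B3LYP-D3(BJ)/6-31G(d)//B3LYP-D3(BJ)/def2-SVP, in electronic energy in the gas phase, lowers the barrier, counted from the separated molecules, by 2.4 kcal/mol.

With another functional and another basis set, the same geometries return a barrier that comes to 16.3 kcal/mol above the separated molecules, in electronic energy at ωB97X-D/6-311+G(d,p)//B3LYP-D3(BJ)/def2-SVP in the gas phase. For the whole step that level has a -46.1 kcal/mol reaction energy between the separate, relaxed molecules of the two sides, in electronic energy at ωB97X-D/6-311+G(d,p)//B3LYP-D3(BJ)/def2-SVP in the gas phase. Measured against the level of the geometries, going from B3LYP-D3(BJ)/def2-SVP to ωB97X-D/6-311+G(d,p)//B3LYP-D3(BJ)/def2-SVP, in electronic energy in the gas phase, raises the barrier, counted from the separated molecules, by 4.3 kcal/mol.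

With that same functional and yet another basis set, these geometries bring a barrier that comes to 18.7 kcal/mol above the separated molecules, in electronic energy at ωB97X-D/def2-TZVP//B3LYP-D3(BJ)/def2-SVP in the gas phase. The two sides of the step stand apart by a -43.7 kcal/mol reaction energy between the separate, relaxed molecules of the two sides, in electronic energy at ωB97X-D/def2-TZVP//B3LYP-D3(BJ)/def2-SVP in the gas phase. Set against the geometries' own level, going from B3LYP-D3(BJ)/def2-SVP to ωB97X-D/def2-TZVP//B3LYP-D3(BJ)/def2-SVP, in electronic energy in the gas phase, raises the barrier, counted from the separated molecules, by 6.7 kcal/mol.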